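`c1(C2CC2)ccc(cc1)C(=O)Nc1cc([cH:6][c:3]([c:5]1[CH3:2])-[c:7]1[n:8]cnc2[nH]cc([CH2:9]N(C)C(=O)C=C)[c:1]12)F`

Neighbours of C3-C7 first, in this molecule: `c1(C2CC2)ccc(cc1)C(=O)Nc1cc([cH:6][c:3]([c:5]1[CH3:2])-[c:7]1[n:8]cnc2[nH]cc([CH2:9]N(C)C(=O)C=C)[c:1]12)F`. Of the four atoms beside the axis, C6 bears a hydrogen, C5 bears a methyl group, N8 is bare and C1 belongs to a fused ring. H2 is a hydrogen of that methyl group, and H6 is the hydrogen on C6. C3 belongs to a benzene ring, where the carbon after C5 carries an amide nitrogen and the carbon after C6 is bonded to fluorine. That amide nitrogen is acylated by a benzoyl group with a cyclopropyl ring at its para position. C7 belongs to the pyrimidine half of a pyrrolopyrimidine, and both N8 and C1 are bonded to it. The pyrrole carbon next to C1 holds a methylene group, H9 is one of its hydrogens, and its nitrogen carries a methyl group and an acryloyl group. No bond forms or breaks: this is the passage of two linked aromatic rings through one plane. Open questions from the drawing: which atoms pass each other, how do the two ring planes stand at each point, how tight do the contacts get, does the axis itself stretch, does the angle at C3 open, how high is the barrier, and is the end level with the start? The energies and geometries were computed with OrbMol v2, a neural network potential. Going through the plane brings C5 past N8 and C6 past C1. At the transition state the angle between the two ring planes comes to 1°; it is about 90° before the turn and about 70° after the turn. The torsion angle C5-C3-C7-C1 measures 180° at the saddle. Where C5 passes N8, H2···N8 closes to 2.29 Å at the transition state. On the edge where C6 faces C1, the closest contact at the transition state is H6···H9 at 1.80 Å. C3-C7 comes to 1.50 Å in the transition state, against 1.49 Å before the turn and 1.49 Å after the turn. The potential was built to copy ωB97M-V/def2-TZVPD. The angle C6-C3-C7 is 117° before the turn, 118° in the transition structure and 117° after the turn. Counting starts at the starting minimum, in gas-phase electronic energy. The path from the start crosses a saddle point 23.5 kcal/mol above the start. The path started from a single initial conformer. The end lies 5.5 kcal/mol above the start. From there the path carries a barrier of 18.0 kcal/mol for the way back. Only this passage was computed, not the one that brings C5 past C1.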